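The forecaster could see the two drawn structures, the list of bonds that change, the level of theory and the medium; it could see no energy, no length and no bond order. The reactant `[H]/N=[C:3]1\[NH:5][C:7]1(C=C)[CH:9]=C` is a three-membered ring made of C3, N5 and C7. C3 carries an exocyclic imine group, N5 carries a hydrogen, and C7 carries two vinyl groups, one of them attached through C9. The product `[H]/[N:5]=[C:7](\C=C)[C:3](=N)[CH:9]=C` is an open chain in which C3 and C7 remain bonded and each of them bears an imine nitrogen and a vinyl group. Set side by side, the two drawings require that C3-N5 breaks, that C7-C9 breaks and that C3-C9 forms, while C7-N5 rises to a double bond. The four reacting atoms C3, N5, C7 and C9 form a ring of four at the transition state.

The forecaster reasoned that the three bond changes would happen as one event, a shift of the vinyl carbon coupled to the opening of the ring. It expected the exocyclic imine on C3 to share the electron deficiency that would develop there as the ring bond lengthened, and it thought that this would make the cleavage cheaper. The forecaster pictured the migrating vinyl group as a bridge between C7 and C3, whose pi system should spread out the partial bonds. The forecaster judged that the opening of the small ring and the conjugated chain of the product would place the product below the reactant. It argued that the shift of a carbon substituent through a bridged arrangement would nevertheless be costly, and it guessed a barrier on that ground. For the geometry it expected C3-N5 to be stretched beyond a single bond and C3-C9 to be still long. Its last word on the position was that the transition state would be central.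

Now the calculation. On the geometry, the saddle point shows C7-C9 at 1.71 Å and C3-N5 at 2.40 Å and C3-C9 at 2.02 Å at the transition state. On terms: by bond order is meant the Wiberg bond order in the IAO basis, by charge the IAO charge, at B3LYP-D3(BJ)/def2-SVP on the data set's geometries. The ring bond has a C3-N5 bond order of 0.23 at the transition state, and the new bond has a C3-C9 bond order of 0.35. The bond from C7 to the migrating carbon keeps a C7-C9 bond order of 0.61, and the bond from C7 to nitrogen shows a C7-N5 bond order of 1.31. On the two breaking bonds: the bond order of C3-N5 at the transition state, 0.23, is smaller than that of C7-C9, 0.61. On how far each bond has come: C3-N5 has made 81% of its change in bond order at the transition state, and C3-C9 has made 33% of its change in bond order. For the third bond, C7-C9 has made 39% of its change in bond order. On the ring bond and the new bond: at the transition state, C3-C9 is less advanced than C3-N5. The charges at the two ends of the opened ring bond are -0.64 e on N5 at the transition state and 0.23 e on C3. As an average, the three forming and breaking bonds have made 51% of their change in bond order on average.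

The next question is how high the saddle point lies. A convention comes before the energies: unless something else is named, an energy here is an electronic energy at B3LYP-D3/TZVP in the gas phase, and a barrier is counted from the reactant as the data set optimised it on its own. Bond orders and charges are ours, at B3LYP-D3(BJ)/def2-SVP on the geometries of the RGD1 data set; the energies are that set's own, at B3LYP-D3/TZVP; the set assigned the saddle point to this reaction with a trained classifier, and it reports no path followed from it at a DFT level. The data set lists this step in the opposite direction: the side told here as the reactant is the one that it lists as the product, and the barrier told here is counted from the data set's own energies of the saddle point and of that side. The calculation gives a barrier in electronic energy at B3LYP-D3/TZVP in the gas phase (above the reactant as the data set optimised it on its own) that comes to 63.9 kcal/mol. For the two sides it gives a reaction energy of -25.0 kcal/mol in electronic energy at B3LYP-D3/TZVP in the gas phase (between the molecules of the two sides, each as the data set optimised it on its own). The way back has a reverse barrier of 88.9 kcal/mol in electronic energy at B3LYP-D3/TZVP in the gas phase (above the product as the data set optimised it on its own).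

The verdicts come item by item. On the barrier: the blind forecast of 32.0 kcal/mol for the barrier in electronic energy at B3LYP-D3/TZVP in the gas phase (above the reactant as the data set optimised it on its own) was 31.9 kcal/mol too low. On the ring bond: the blind forecast of 2.05 Å for C3-N5 at the transition state was 0.35 Å too short. On the new bond: the forecast of 2.20 Å for C3-C9 was 0.18 Å too long. On the position of the saddle point: the blind forecast that the transition state would be central holds: this is a central transition state.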